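Before anything is claimed, look at what the drawing holds: `C[c:11]1[n:8][n:1][c:2]([n:4][n:9]1)-c1ccc(C(=O)Nc2ncc(Cc3ccc(cc3)Cl)s2)cc1.O([CH:3]=[CH2:5])C>>c1c(Cc2ccc(Cl)cc2)sc(NC(c2ccc(cc2)[C@:2]23[N:1]=[N:8][C@@:11]([N:9]=[N:4]2)(C)[C@H:3]([CH2:5]3)OC)=O)n1`. In the substrate, C11 carries a methyl group and C2 carries an aryl ring that bears the amide. C2 has N1 and N4 beside it, and C11 has N8 and N9. In the methyl vinyl ether, C3 carries the methoxy group and C5 is the methylene end. The drawing shows a cycloaddition of an alkene to a tetrazine, as far as the bicycle that still holds nitrogen. The new bonds C2-C5 and C11-C3 must form. In the product, C5-C3 drops to a single bond, N8-N1 becomes a double bond and N4-N9 turns into a double bond.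

What can be argued from this much, and what has to be checked? The forecaster had the drawings, the changing bonds, the method and what was asked, and no number. The forecaster reasoned that the methoxy group pushed electron density onto C5. It thought that C5 would attack C2, and that C3 would develop some oxocarbenium character as C5 bonded. C3 should then join C11 less readily. C2-C5 should be fairly advanced, while C11-C3 should stand much longer at the transition state. The forecaster judged the ring only modestly activated by its aryl group and its donating methyl group. It expected a simple enol ether to be a less reactive partner. It expected distortion at the two ring carbons to cost energy, and it expected the donor-acceptor orbital interaction to offset part of that cost. The neural network potential OrbMol v2 gave both energies and geometries. The potential was fitted to ωB97M-V with def2-TZVPD. A small network taught on like steps at the potential's target DFT level corrected both geometries and energies.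

So the first thing to establish is the geometry: how long are the forming bonds? The optimised structure has 2.00 Å for C2-C5 and 2.21 Å for C11-C3 in the transition state. The forecast of 2.02 Å for C2-C5 is 0.02 Å longer than the calculated value. The forecast of 2.50 Å for C11-C3 is 0.29 Å longer than the calculated value.

Lengths alone leave open how far each bond has changed. The charges and the Wiberg bond orders are those of GFN2-xTB. The two bonds being made appear as C2-C5 with a bond order of 0.41 in the transition state and C11-C3 with a bond order of 0.25. On the ether side stands C5-C3 with a bond order of 1.44. On the ring side stand N8-N1 with a bond order of 1.54 and N4-N9 with a bond order of 1.56.

Which partner supplies charge? The methyl vinyl ether has given up electron density at the transition state, and the substrate has taken up electron density at the saddle point.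

That leaves the question of cost: what is the barrier? The measure is gas-phase electronic energy, from the two partners' complex. The calculation arrives at a barrier that comes to 22.0 kcal/mol. The blind forecast of 17.0 kcal/mol for the barrier lies 5.0 kcal/mol under the calculated value. The barrier counts from a single conformer and arrangement of the partners, and a lower one may exist.

And where does the step finish? The step as a whole has a reaction energy of -10.3 kcal/mol between the two end minima.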